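Take the reaction as drawn: `Clc1ccc(-c2ccc[c:5]([N:8]=[N+:3]=[N-:9])[n:2]2)cc1>>Clc1ccc(-c2ccc[c:5]3[n:8][n:3][n:9][n:2]23)cc1`. What sits on the atoms that react? C5 is a carbon of a six-membered pyridine ring, and it carries the azide group through N8; the chain runs on from N8 to N3 and ends at N9. N3 bears a formal plus charge and N9 a formal minus charge. Next to C5 in the ring stands N2, the ring nitrogen, and N2 carries no group of its own. On the other side of N2 is a ring carbon that bears the chlorophenyl group, a benzene ring with its chlorine opposite the link. The other neighbour of C5 is a plain ring carbon with a hydrogen, and the two carbons beyond it carry hydrogen as well. So the azide group and the chlorophenyl group stand one on each side of N2, on the two ring carbons bonded to it.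

The step drawn here, read from left to right, is an azide-tetrazole ring closure.

What does the product have that the reactant lacks? One new bond: N2-N9 forms. Count along the chain and you see what that does: C5, N8, N3, N9 and N2 now make a closed ring of five atoms, four of them nitrogen. That ring shares C5 and N2 with the pyridine ring, and you have a fused pair of rings with the chlorophenyl group still on its old carbon. Which bond breaks? None, in the drawing: every atom keeps its neighbours and N9 gains one. C5-N8 gains double-bond character, and N3-N8 loses double-bond character. N3-N9 stays in the new ring, between the same two atoms. The formal charges on N3 and N9 are gone from the product as drawn. N2 now has three ring bonds: to C5, to N9 and to the carbon bearing the chlorophenyl group. The chlorine and the benzene ring take part in none of the bonds that change, and the same goes for the hydrogens. Note also where the chlorophenyl group ends up: on a carbon right next to N2, the atom that takes the new bond.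

Energies are electronic, at B3LYP-D3(BJ)/def2-SVP in the gas phase, counted from the minimum at the reactant end of the path; how far a bond has come means the share made of its change in Wiberg bond order between the path's two ends. The step has a barrier of 20.8 kcal/mol and a reaction energy of +3.3 kcal/mol. The saddle point has N2-N9 at 1.97 Å (bond order 0.47). The 382 steps of its class, computed alike, have a median of 36% for how far the forming bond has come at the saddle point, and eight of ten lie between 23% and 39%; here it is 39%: this step lies at the upper edge of that span, within a point of its end. Up to a reaction energy of +0.9 kcal/mol, their median, these steps make up the half with the lower reaction energies, with saddle points at a median of 25%; the other half at 38%: in this class the bonds have come less far at the saddle points of the steps with the lower reaction energies; this step is of the half with the higher reaction energies. Its class beside two others computed alike, in the order of their median reaction energies; each gives that median and the median of how far the bonds have come at the saddle points: a 1,3-dipolar cycloaddition of a diazo compound to an alkyne, 233 steps: -44.0 kcal/mol, 27%; a [2+2] cycloaddition of two ketenes to a 4-alkylidene beta-lactone (the diketene type), 251 steps: -30.8 kcal/mol, 33%; this step's class, 382 steps: +0.9 kcal/mol, 36%. In this step's class the bonds have come within 13 points of the class's median in eight of ten or more of the steps: so much to allow for on a next step of the class; less far the lower that next step's reaction energy. B3LYP-D3(BJ)/def2-SVP puts this step's reaction energy too high: on the same geometries ωB97M-V/def2-TZVP gives -2.6 kcal/mol. In electronic energy the step is therefore downhill, not uphill. At ωB97M-V/def2-TZVP the median reaction energy for this step's class would be about -5 kcal/mol in place of +0.9 kcal/mol, so over half of the steps counted for it are downhill, not uphill.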